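The bonds to make and to break are read off this drawing: `CC[N+:5](=[CH2:2])[O-:9].C/[CH:6]=[N:1]/C>>CC[N:5]1[CH2:2][C@@H:6](C)[N:1](C)[O:9]1`. As drawn, from left to right, this step is a 1,3-dipolar cycloaddition of a nitrone to an imine. This way round is one of two ways in which these two partners could add; calculation alone does not settle which way such partners take in an experiment. Two bonds have to be made, C2-C6 and O9-N1, and none has to break. The nitrone carries an ethyl group on N5, which is formally positive; N5 is double-bonded to the methylene carbon C2 and single-bonded to O9, the formally negative oxygen. The imine has C6 double-bonded to N1, with a methyl group and a hydrogen on C6 and a methyl group on N1. C2-N5 drops to a single bond, and C6-N1 drops to a single bond. Both formal charges are gone in the product, a five-membered ring of N5, C2, C6, N1 and O9 in which C6 is a stereocentre. The geometries are those optimised in the gas phase, and a solvent model enters by single-point energies on them; every barrier is taken from the separated molecules; one level serves throughout, B3LYP-D3(BJ)/def2-SVP, and the energies are electronic. For this step the calculation gives a barrier of 19.2 kcal/mol in a conductor-like polarizable continuum model of acetonitrile and of 18.1 kcal/mol in the SMD (solvation model based on density) continuum model of acetonitrile, a shift of -1.1 kcal/mol with the change of model. With 65 steps of this class counted, the median shift of the barrier is -1.1 kcal/mol; eight of ten lie between -1.7 kcal/mol and -0.6 kcal/mol; this step is not one of the counted; it lies within that span; most steps with a note of their own were left out of such counts, and so was this one. Turning to a further step of this class, take 1.1 kcal/mol off its barrier in the conductor-like model of acetonitrile to estimate the one in the SMD model of acetonitrile, plus or minus 0.6 kcal/mol, the farthest that the span runs from its median; the margin speaks of the shift alone and leaves open whether either model is right; with 0.6 kcal/mol of margin on 1.1 kcal/mol, eight cases of ten share the sign of the shift, while its size runs from -1.7 kcal/mol to -0.6 kcal/mol. Put to this step, the rule gives 19.2 kcal/mol less 1.1 kcal/mol, or 18.1 kcal/mol: to the tenth the barrier computed in the SMD model of acetonitrile; the barrier in the conductor-like model of acetonitrile, left as it is, lies 1.1 kcal/mol from the value computed in the SMD model of acetonitrile.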